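Bonds to make and break, read off `CCC[C:5](=[O:3])[CH2:7][B:8](C)C>>CCC[C:5]([O:3][B:8](C)C)=[CH2:7]`: B8-O3 forms and B8-C7 breaks. The step drawn here, read from left to right, is a 1,3-shift of boron from carbon to oxygen in an alpha-boryl ketone.

Start with the reactant, `CCC[C:5](=[O:3])[CH2:7][B:8](C)C`, a neutral open-chain ketone, and go through it atom by atom, for later me. C5 is the carbonyl carbon. It has a double bond to O3 and single bonds to C7 and to the end of a straight propyl chain, and it carries no hydrogen. O3 has C5 as its one neighbour. C7 is a methylene carbon with two hydrogens, bonded to C5 and to B8, which puts it between the carbonyl group and the boron. B8 has three neighbours, all of them carbon: C7 and two methyl groups. It has no fourth group and, as drawn, no formal charge. Read along the backbone, the four atoms that matter run B8, C7, C5, O3, with boron at one end and oxygen at the other.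

No second molecule enters, and both sides of the arrow hold the same atoms. Neither side holds a ring. The propyl chain and the two methyl groups keep all their bonds. Alongside the boron change, C7-C5 rises to a double bond and C5-O3 drops to a single bond.

What is new in the product, `[CH2:7]=[C:5](CCC)[O:3][B:8](C)C`: C7 is now a terminal methylene carbon with no boron on it, O3 now bridges C5 and B8, and B8 now bears O3 and its two methyl groups.

The geometries come from B3LYP-D3(BJ)/def2-SVP; the barriers, electronic energies in the gas phase, count from the reactant at its lowest located minimum. -0.2 kcal/mol: by so much this step's barrier moves from B3LYP/def2-SVP, 10.6 kcal/mol, to B3LYP-D3(BJ)/def2-SVP, 10.4 kcal/mol. Its class, 59 steps computed alike, has a median of +0.9 kcal/mol for that change, with eight of ten from 0.0 kcal/mol to +1.6 kcal/mol: this step lies under the lower end of that span. The barrier at B3LYP/def2-SVP with the class's median added came within 0.9 kcal/mol of the barrier at B3LYP-D3(BJ)/def2-SVP in eight of ten or more of these steps: allow for as much on a next step of the class. This step's own sum, 11.5 kcal/mol, misses its barrier at B3LYP-D3(BJ)/def2-SVP by 1.1 kcal/mol: more than the allowance; taken as it is, the barrier at B3LYP/def2-SVP misses that at B3LYP-D3(BJ)/def2-SVP by 0.2 kcal/mol; this step is one of the 59 steps counted.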